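`C[C:9](=[CH2:3])[C:1](C)(C)[CH:8](N)[CH2:2]O`

For the bonds to be made and broken, C3-H2, H2-C2 and C1-C8, in `C[C:9](=[CH2:3])[C:1](C)(C)[CH:8](N)[CH2:2]O>>C[C:9]([CH3:3])=[C:1](C)C.N/[CH:8]=[CH:2]\O`, what is the barrier at two levels of theory, where does the step stand in its class, and what is to be allowed for on a next step of the class?

The bonds that change in this step: a carbon-hydrogen bond forms, a carbon-carbon bond breaks, a carbon-hydrogen bond breaks, two carbon-carbon single bonds become double bonds and a carbon-carbon double bond becomes a single bond; the members of its class, steps that start from one molecule, drawn from two public data sets and recomputed here, share this pattern. Membership goes by the changing bonds and by which of them share an atom, not by what else the molecule bears; the largest member has 10 non-hydrogen atoms.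

The answer starts from the one molecule on the left, `[CH2:3]=[C:9](C)[C:1](C)(C)[CH:8](N)[CH2:2]O`, an open-chain amino alcohol with a terminal alkene. C3 is the methylene end of that alkene, and its partner C9 carries a methyl group. C1 is a quaternary carbon that bears two methyl groups and stands between C9 and C8. C8 bears the amino group and one hydrogen. C2 bears the hydroxyl group and two hydrogens, one of which is H2.

C3-H2 forms, while H2-C2 and C1-C8 break. C2-C8 rises to a double bond, C1-C9 rises to a double bond, and C3-C9 drops to a single bond. At the saddle point the reacting atoms C1, C2, C3, C8, C9 and H2 form a ring of six atoms.

One molecule gives two. The first product, `C[C:9]([CH3:3])=[C:1](C)C`, is an alkene with four methyl groups, and the new methyl group among them is C3 with the former H2 on it. The second, `N/[CH:8]=[CH:2]\O`, is a new alkene between C8 and C2, where each carbon keeps one hydrogen and the amino and hydroxyl groups stand cis as drawn.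

Geometries from B3LYP-D3(BJ)/def2-SVP; on them electronic energies in the gas phase, barriers from the minimum at the reactant end of the path. The barrier of this step: 46.7 kcal/mol at B3LYP/def2-SVP; 46.8 kcal/mol at B3LYP-D3(BJ)/def2-SVP; the move, +0.1 kcal/mol. Its class, 50 steps computed alike, has a median of -1.0 kcal/mol for that change, with eight of ten from -1.5 kcal/mol to -0.2 kcal/mol: this step lies over the upper end of that span. A next step of this class computed alike: its barrier at B3LYP/def2-SVP plus the class's median, give or take 0.8 kcal/mol, is what to expect at B3LYP-D3(BJ)/def2-SVP: it held in eight of ten or more of these steps. With nothing added this step's barrier at B3LYP/def2-SVP lies 0.1 kcal/mol from the one at B3LYP-D3(BJ)/def2-SVP; the class's median brings it to 45.7 kcal/mol, which is 1.1 kcal/mol off: outside the allowance; here the barrier at B3LYP/def2-SVP taken as it is lies nearer than the sum. This step is itself among the 50 steps counted. B3LYP-D3(BJ)/def2-SVP puts this step's barrier too low: on the same geometries ωB97M-V/def2-TZVP gives 56.2 kcal/mol.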